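`CC(C)/[CH:1]=[S+:3]/[O-:2].c1coc([C:7]#[CH:5])n1`

C1 carries an isopropyl group and one hydrogen, and it is the carbon end of `CC(C)/[CH:1]=[S+:3]/[O-:2]`; the isopropyl group is drawn trans to O2 across the C1-S3 double bond. S3 holds a formal plus charge and is bonded to O2, which holds a formal minus charge. Note to self: the working unit here is the three-atom chain C1, S3, O2.

The partner is `c1coc([C:7]#[CH:5])n1`, a terminal alkyne. Its triple bond runs between C5, which bears one hydrogen, and C7, which bears an oxazole ring through the ring carbon between oxygen and nitrogen. The oxazole is a five-membered ring with one oxygen, one nitrogen and three carbons. Nothing in it changes in the drawn reaction.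

Two bonds form: C1-C7 forms between the carbon end of the chain and the substituted alkyne carbon, and O2-C5 forms between the oxygen end of the chain and the terminal alkyne carbon. C1-S3 drops to a single bond, and C7-C5 drops from a triple to a double bond. At the transition state the reacting atoms form a ring of five atoms.

The product is `CC(C)[C@@H:1]1[S:3][O:2][CH:5]=[C:7]1c1ncco1`, a five-membered ring that runs C1, S3, O2, C5, C7 and back to C1, with sulfur and oxygen as neighbours and no formal charges left. The isopropyl group and the hydrogen stay on C1, now a ring carbon and a stereocentre bonded to S3 and C7. C5 keeps its hydrogen and is the alkene carbon attached to O2. The oxazole stays on C7, the other alkene carbon, right next to C1.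

As drawn, this reaction is a 1,3-dipolar cycloaddition of a sulfine (a thiocarbonyl oxide) to an alkyne; a card of that class is counted over 49 such reactions that we have computed ourselves, each with a path that joins its two ends; all of them are computed here along the path that bonds the substituted carbon of the alkyne to the carbon end of the dipole, and vary in the group trans to the oxygen on the thiocarbonyl S-oxide's hydrogen-bearing carbon and in the group on the triple bond. The level is ωB97M-V/def2-TZVP//B3LYP-D3(BJ)/def2-SVP in the gas phase, the energies are electronic, and a barrier counts from the separated molecules. Eight of ten barriers of the card lie between 14.8 kcal/mol and 23.4 kcal/mol; the median is 16.8 kcal/mol. How far such an estimate carries, the members show: left out in turn and given the median of the others, they are missed by 2.6 kcal/mol on the mean; for 53% of them the estimate lies within two kcal/mol. For this reaction the estimate, the median of the other members, is 16.8 kcal/mol. The barrier from the calculation itself is 18.2 kcal/mol. Against the card's middle eight tenths this barrier lies inside the span. The estimate came out 1.4 kcal/mol too low, a miss smaller than the card's mean error of 2.6 kcal/mol. At the saddle point, C1-C7: between 2.29 Å and 2.43 Å in eight of ten of the card's reactions, 2.35 Å by the card's estimate, 2.41 Å in the calculation; O2-C5: between 1.92 Å and 2.09 Å in eight of ten of the card's reactions, 2.02 Å by the card's estimate, 1.98 Å in the calculation. Judged by how far the bond changes have come, the transition state is early.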